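Which bonds change, and between which atoms, in the step `CC(C)[C@H:4]1[CH:3]=[CH:2][CH2:7][CH:6]=[CH:10]1>>CC(C)[c:4]1[cH:3][cH:2][cH:7][cH:6][cH:10]1.[H][H]`, and what barrier does that step have? One bond has to be made, H4-H7, and two have to be broken, H4-C4 and C7-H7. As drawn, from left to right, this step is a loss of dihydrogen from a cyclohexa-1,4-diene to an arene.

The reactant `CC(C)[CH:4]1[CH:3]=[CH:2][CH2:7][CH:6]=[CH:10]1` is a six-membered carbon ring with two carbon-carbon double bonds, C3-C2 and C6-C10. The ring carbons C4 and C7 stand opposite each other and separate these two double bonds on either side. Beyond its ring neighbours C3 and C10, C4 bears the isopropyl group and H4. The isopropyl group is attached through the carbon that bears its two methyl groups, and it is drawn the same on both sides of the arrow. Beyond its ring neighbours C2 and C6, C7 bears two hydrogens: H7 and an unlabelled one that stays on C7. C3, C2, C6 and C10 each bear one hydrogen, and these four hydrogens stay where they are. The molecule is neutral and no atom carries a formal charge on either side.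

H4 and H7 both leave the ring, and H4-H7 forms in the second product, `[H][H]`. The carbon skeleton stays connected as drawn: the step breaks no carbon-carbon bond and forms none. C4-C3, C4-C10, C2-C7 and C7-C6, single bonds in the reactant, gain double-bond character, and C3-C2 and C6-C10 become ring bonds of the arene. What is new in the product `CC(C)[c:4]1[cH:3][cH:2][cH:7][cH:6][cH:10]1` is its benzene ring, with all six ring bonds drawn alike: C4 now bears the isopropyl group alone, and C7 bears one hydrogen.

Both barriers count from the reactant at its lowest located minimum, at B3LYP-D3(BJ)/def2-SVP in the gas phase, with geometries and harmonic frequencies of that level; in this class one molecule passes through the saddle point. Zero-point energy is what a molecule's vibrations keep at absolute zero; a barrier takes in its change from starting point to saddle point. This reaction's barrier: 45.3 kcal/mol in electronic energy, 40.4 kcal/mol with zero-point energy; the correction is -4.9 kcal/mol. Over 74 counted reactions of the class: a median of -4.6 kcal/mol, -5.0 kcal/mol to -4.4 kcal/mol for four in five. Among these reactions a correction of -4.6 kcal/mol brought the electronic barrier to the one with zero-point energy, within a margin of 0.4 kcal/mol, in at least four cases in five. Here: 40.7 kcal/mol with the median correction, 40.4 kcal/mol by the calculation: 0.3 kcal/mol apart, inside the margin.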